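What could a forecaster see before any calculation? It had the structures and the bonds that change, and it had no length, no charge and no energy. The reaction as drawn is `CC(=O)/[CH:4]=[N+:9](\C)[CH2-:1].C=CC[CH:2]=[CH2:6]>>C=CC[C@H:2]1[CH2:1][N:9](C)[C@@H:4](C(C)=O)[CH2:6]1`. As drawn, from left to right, this step is a 1,3-dipolar cycloaddition of an azomethine ylide to an alkene. Partner A is `[CH2-:1]/[N+:9](C)=[CH:4]/C(C)=O`, which bears C1, C4 and N9, and partner B is `C=CC[CH:2]=[CH2:6]`, which bears C2 and C6.

Some things can be read straight off the drawing. The drawing puts a positive charge on N9 and a negative one on C1. N9 carries a methyl group and a double bond to C4, and C4 carries the acetyl group. In partner B, C2 carries the allyl chain and C6 is the terminal methylene of the double bond. Two bonds form, C1-C2 and C4-C6, and C6-C2 and C4-N9 each drop to a single bond. The product holds a five-membered ring with one nitrogen in it, and the other double bond of partner B stays as drawn.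

From here on the forecaster had to reason. The forecaster reasoned that the acetyl group would draw negative charge from C4 toward its oxygen. The forecaster expected the bare methylene end C1 to be the most nucleophilic point of the dipole. The forecaster reasoned that the dipole would donate into the alkene and that C1 would make the dominant first contact. C1-C2 should therefore be the shorter forming bond at the transition state, and C4-C6 should be the longer one. The forecaster assumed that an alkene with no activating group would give a moderate barrier rather than a low one. The forecaster expected a strongly exothermic ring closure, and it reasoned that the transition state would be central.

Each of these claims needs a number of its own. The first thing to know is whether one saddle point connects the two ends, or whether an intermediate lies between them. The path runs in one stage.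

Next, the distances: where must each forming bond arrive, and where does it stand at the saddle point? The optimised structures have a C4-C6 distance of 1.54 Å at the product end of the path and a C4-C6 distance of 2.44 Å at the transition state. The forecast of 2.32 Å for C4-C6 turned out 0.12 Å too short, which counts as a hit. The same two points on the other forming bond show a C1-C2 distance of 1.56 Å at the product end of the path and a C1-C2 distance of 2.26 Å at the transition state. The forecast of 2.20 Å for C1-C2 turned out 0.06 Å too short, which counts as a hit.

A distance alone is a thin basis for judging a saddle point, so a second measure is needed. For what comes next, by bond order is meant the Wiberg bond order in the IAO basis, by charge the IAO charge, at B3LYP-D3(BJ)/def2-SVP. What do the bonds look like in those terms? The saddle point carries a C4-C6 bond order of 0.27 at the transition state and a C1-C2 bond order of 0.34. Beside these stand the bonds inside partner A and partner B, with a C6-C2 bond order of 1.59 and a C1-N9 bond order of 1.35. Set against the two ends of the path, C4-C6 stands at 26% of its change in bond order, and C1-C2 stands at 34% of its change in bond order. The two forming bonds have made 30% of their change in bond order on average. The blind forecast that the transition state would be central does not hold: the transition state is early.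

Has any charge passed between the partners by this point? Partner A has given up 0.08 e of charge at the transition state, and partner B has taken up 0.08 e of charge at the transition state.

Energies remain to be asked about, and their terms need fixing. The setting, unless another is named: electronic energy, ωB97M-V/def2-TZVP//B3LYP-D3(BJ)/def2-SVP, the gas phase, with a barrier measured from the complex of the two partners. What does each partner pay to take up its shape at the saddle point? Partner A needs 9.9 kcal/mol of electronic energy to distort partner A into its transition-state shape at B3LYP-D3(BJ)/def2-SVP in the gas phase. Partner B needs 8.5 kcal/mol of electronic energy to distort partner B into its transition-state shape at B3LYP-D3(BJ)/def2-SVP in the gas phase. Against these costs stands an electronic interaction energy of -17.6 kcal/mol between the two distorted partners at the transition state at B3LYP-D3(BJ)/def2-SVP in the gas phase.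

How high is the climb itself? In the calculation the step has a barrier that comes to 9.3 kcal/mol above the complex of the two partners, in electronic energy at ωB97M-V/def2-TZVP//B3LYP-D3(BJ)/def2-SVP in the gas phase. The blind forecast of 18.0 kcal/mol for the barrier in electronic energy above the complex of the two partners at ωB97M-V/def2-TZVP//B3LYP-D3(BJ)/def2-SVP in the gas phase turned out 8.7 kcal/mol too high.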